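Question: for the step `c1ccc([C:9]([O:7][CH2:4][CH:1]=[CH2:2])=[S:3])cc1>>c1ccc([C:9](=[O:7])[S:3][CH2:2][CH:1]=[CH2:4])cc1`, how far does the barrier differ between two kinds of calculation, and what is to be allowed for on a next step of its class?

S3-C2 has to be made and O7-C4 has to be broken. As drawn, from left to right, this step is a concerted [3,3] rearrangement of an O-allylic thiono compound to the S-allylic thiolo compound. The reactant, `[CH2:2]=[CH:1][CH2:4][O:7][C:9](=[S:3])c1ccccc1`, has a carbon C9 that bears a phenyl ring, a double bond to S3 and a single bond to O7. O7 carries the allyl chain: the methylene carbon C4, then the methine carbon C1, then the terminal methylene carbon C2, joined to C1 by a double bond. At the saddle point S3, C9, O7, C4, C1 and C2 form a ring of six atoms, in a boat. C9-O7 rises to a double bond, S3-C9 drops to a single bond, C4-C1 rises to a double bond and C1-C2 drops to a single bond. In the product, `[CH2:4]=[CH:1][CH2:2][S:3][C:9](=[O:7])c1ccccc1`, S3 bears the allyl chain through C2, and C4 is the terminal carbon.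

Gas phase, electronic energies, barriers from the reactant at its lowest located minimum; the geometries come from B3LYP-D3(BJ)/def2-SVP. 30.3 kcal/mol at B3LYP/def2-SVP, 27.9 kcal/mol at B3LYP-D3(BJ)/def2-SVP: this step's barrier moves by -2.4 kcal/mol between the two. In its class, 201 steps computed alike, the same change comes to -2.2 kcal/mol in the median and to between -3.5 kcal/mol and -1.0 kcal/mol in eight of ten: this step lies inside that span. For a next step computed alike expect the barrier at B3LYP-D3(BJ)/def2-SVP within 1.3 kcal/mol of its barrier at B3LYP/def2-SVP plus the class's median: the sum lay that near in eight of ten or more of the steps counted. Taken as it is, this step's barrier at B3LYP/def2-SVP misses the one at B3LYP-D3(BJ)/def2-SVP by 2.4 kcal/mol; adding the median gives 28.1 kcal/mol and leaves 0.2 kcal/mol: within the allowance. This step belongs to the 201 steps counted.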